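`N#Cc1cccc([N:3]=[N+:2]=[N-:9])c1.C[Se][CH:1]=[CH2:8]`

What happens to the barrier and the transition state of this azide cycloaddition when the 3-cyanophenyl group on N3 is exchanged for a 2-chlorophenyl group?

The two azides are `N#Cc1cccc([N:3]=[N+:2]=[N-:9])c1` and `Clc1ccccc1[N:3]=[N+:2]=[N-:9]`, and the partner in both is `C[Se][CH:1]=[CH2:8]`. Either aryl ring is bonded directly to N3, an atom that gains a bond. The cyano group stands meta to N3 on its ring, and the chlorine stands ortho to N3 on its ring. On the alkene, C1 carries the selenium and C8 is the methylene end. The product drawn for the cyano member is `C[Se][C@@H:1]1[N:3](c2cccc(C#N)c2)[N:2]=[N:9][CH2:8]1`, with a ring of five atoms. Two bonds form on the way to it: N3-C1 and N9-C8. C1-C8 and N3-N2 each drop to a single bond.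

The forecaster reasoned that the selenium would raise the occupied orbital of the alkene. It reasoned that this orbital would chiefly meet the empty orbital of the azide, and that an electron-withdrawing aryl group should lower the barrier. The forecaster judged the meta cyano group a strong withdrawing group and the ortho chlorine a milder one. It also expected the chlorine to twist the ring out of conjugation with the azide and to get in the way of C1 at N3. The forecaster expected the 3-cyanophenyl member to have the lower barrier. It also guessed how wide the gap would be.

Unless the sentence names something else, read every energy as electronic energy at ωB97M-V/def2-TZVP on geometries from B3LYP-D3(BJ)/def2-SVP in the gas phase and every barrier as measured from the separated molecules. The blind forecast that the 3-cyanophenyl member would have the lower barrier does not hold: the barrier in electronic energy above the separated molecules at ωB97M-V/def2-TZVP//B3LYP-D3(BJ)/def2-SVP in the gas phase for the 2-chlorophenyl member, 17.8 kcal/mol, is lower than that for the 3-cyanophenyl member, 19.1 kcal/mol. Set side by side, the barrier in electronic energy above the separated molecules at ωB97M-V/def2-TZVP//B3LYP-D3(BJ)/def2-SVP in the gas phase of the 2-chlorophenyl member lies 1.3 kcal/mol below that of the 3-cyanophenyl member. On the width of that gap, the blind forecast of 1.5 kcal/mol for the gap by which the 3-cyanophenyl member would lie below the other, both barriers taken in electronic energy above the separated molecules at ωB97M-V/def2-TZVP//B3LYP-D3(BJ)/def2-SVP in the gas phase, came out 2.8 kcal/mol too large.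

Now the transition states. By bond order is meant the Wiberg bond order in the IAO basis, by charge the IAO charge, at B3LYP-D3(BJ)/def2-SVP. The changed group stands on N3. The bond to ask about next is N3-C1, with N9-C8 beside it. In the optimised structures, N9-C8 at the transition state of the 3-cyanophenyl member, 2.04 Å, is shorter than N3-C1, 2.28 Å. N3-C1 at the transition state of the 2-chlorophenyl member, 2.27 Å, is longer than N9-C8, 2.04 Å. Read as progress along each bond, at the transition state of the 3-cyanophenyl member, N9-C8 is further along than N3-C1, and N9-C8 is further along than N3-C1 at the transition state of the 2-chlorophenyl member. Across the pair, the two members are about the same in the N3-C1 distance, the N9-C8 distance, the charge on N3, the charge on N9, the charge on C1 and the charge on C8, all at the transition state. For the place on the path, the transition state is early in both members.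

At the end of the step, the reaction energy in electronic energy between the separate, relaxed molecules of the two sides at ωB97M-V/def2-TZVP//B3LYP-D3(BJ)/def2-SVP in the gas phase for the 3-cyanophenyl member, -32.5 kcal/mol, and that for the 2-chlorophenyl member, -31.8 kcal/mol, are about the same. Finally, the two barriers once more: the barrier in electronic energy above the separated molecules at B3LYP-D3(BJ)/def2-SVP in the gas phase for the 2-chlorophenyl member, 10.0 kcal/mol, is lower than that for the 3-cyanophenyl member, 11.8 kcal/mol.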